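Bonds to break in `C[C:2]1=[C:3](OC(F)(F)F)[N:8](C)[C:6](=[O:1])[C:5]1=O>>C[C:2](/[C:3](OC(F)(F)F)=[N:8]/C)=[C:5]=O.[C-:6]#[O+:1]`: N8-C6 and C6-C5, the two links that hold C6 in the ring. The step drawn here, read from left to right, is a loss of carbon monoxide from a pyrrole-2,3-dione to an imidoylketene. No pair of atoms that stands apart on the left is joined on the right. The left side is one molecule, a five-membered ring with one nitrogen and two neighbouring carbonyl groups. N8-C6 is an amide bond, with C6 as its carbonyl carbon, and C6-C5 joins the two carbonyl carbons. The right side is two molecules: an open chain and diatomic carbon monoxide. C6 departs with O1, C6-O1 rises to a triple bond, and as drawn C6 carries the formal negative charge and O1 the formal positive one. C5-C2 rises to a double bond, and C5 is now the middle carbon of the ketene. C2-C3 drops to a single bond. N8-C3 rises to a double bond, and N8 is now the imidoyl nitrogen. At the reacting atoms, N8 bears a methyl group, C3 a trifluoromethoxy group through its oxygen, and C2 another methyl group. The chain holds every heavy atom of the reactant except C6 and O1.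

For both reaction energies the reactant side's energy is taken off the product side's: a difference between the separate, relaxed molecules of the two sides; geometries, harmonic frequencies and energies are all computed at B3LYP-D3(BJ)/def2-SVP in the gas phase; the class is one in which one molecule becomes two. A correction of -4.8 kcal/mol leads from this step's reaction energy of 35.4 kcal/mol in electronic energy to 30.6 kcal/mol with zero-point energy. The correction is a change in zero-point energy, the energy that every vibration keeps even at absolute zero: two molecules made from one have fewer vibrations together than the one had. Class aside, over 8,144 computed steps in which one molecule becomes two, none larger than 24 non-hydrogen atoms, the median of the corrections is -3.8 kcal/mol and four in five fall between -5.0 kcal/mol and -2.4 kcal/mol; without a class to go by, the estimate is the electronic reaction energy less 3.8 kcal/mol, give or take 1.4 kcal/mol. Narrowed to this class (226 counted steps) the median correction is -4.8 kcal/mol and four in five fall between -5.1 kcal/mol and -4.6 kcal/mol; the step told here stands inside that range. To estimate the reaction energy with zero-point energy of a further step of this class, take 4.8 kcal/mol off its electronic reaction energy and allow 0.3 kcal/mol (how far that range reaches from its median); neither margin says how accurate a reaction energy is at this level: each measures the spread of the correction. This step by the coarser rule: 31.6 kcal/mol, against 30.6 kcal/mol from the calculation, a gap of 1.0 kcal/mol, inside that rule's margin of 1.4 kcal/mol. The class's rule on this step: 35.4 kcal/mol less 4.8 kcal/mol gives 30.6 kcal/mol, which is the computed value to the tenth; here the class's rule comes nearer. B3LYP-D3(BJ)/def2-SVP puts this step's electronic reaction energy too high: on the same geometries ωB97M-V/def2-TZVP gives +25.2 kcal/mol.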